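The bonds to be made and broken are named by the labels of `CC(C)(c1ccco1)[C:5]#[CH:7].C1CO[BH:1]O1>>CC(C)(c1ccco1)[C:5](=[CH2:7])[B:1]1OCCO1`: C5-B1 and C7-H1 form, and B1-H1 breaks. The step drawn here, read from left to right, is a hydroboration of an alkyne by a free monomeric borane, boron and hydrogen adding to one side over four centres. The alkyne, `[CH:7]#[C:5]C(C)(C)c1ccco1`, has a terminal triple bond. Its C7 is the end carbon and carries one hydrogen; its C5 is the inner carbon and is joined to a carbon with four carbon neighbours: C5, two methyl groups, and a furan ring, attached through the ring carbon next to the ring oxygen. The borane, `[BH:1]1OCCO1`, is a five-membered ring of B1, two oxygen atoms and two methylene carbons. B1 is bonded to both oxygen atoms and to H1, the one hydrogen on boron, and has three neighbours in all. As drawn, boron adds at the inner carbon C5, the one next to the carbon with the furan ring and the methyl groups, and H1 adds at the end carbon C7. In the product, `[CH2:7]=[C:5]([B:1]1OCCO1)C(C)(C)c1ccco1`, C5-C7 is a double bond where the alkyne had a triple bond; C7 is a methylene end bearing the former H1 and its original hydrogen, C5 bears the boron ring, and B1 has C5 in the place of H1. Geometries from B3LYP-D3(BJ)/def2-SVP; on them electronic energies in the gas phase, barriers from the separated molecules. At M06-2X/def2-TZVP this step's barrier is 34.4 kcal/mol, at ωB97M-V/def2-TZVP 33.6 kcal/mol: a move by -0.8 kcal/mol. The class's own record, 126 steps computed alike: a median move of -0.7 kcal/mol, eight of ten from -1.6 kcal/mol to -0.2 kcal/mol: this step lies inside that span. In size the class's median move, -0.7 kcal/mol, stays under the allowance, so the allowance matters more; take what M06-2X/def2-TZVP gives for the barrier of a next step computed alike, add the class's median, and the result estimates the ωB97M-V/def2-TZVP barrier within an allowance of 0.9 kcal/mol: the sum lay that near in eight of ten or more of the steps counted. The bare distance between this step's two barriers is 0.8 kcal/mol; the sum with the median, 33.7 kcal/mol, is 0.1 kcal/mol off, within the allowance. The 126 steps counted include this step.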